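Note to self, read the groups first. The first partner, `Cl[C:6]#[N+:9][N-:2]c1ccccc1`, has chlorine on C6 and a phenyl ring on N2. C6 is triple-bonded to N9, which bears the formal plus charge, and N2 bears the formal minus charge. The second partner, `COCC[C:1]#[CH:5]`, has a methoxyethyl chain on C1 and only a hydrogen on C5, and those two carbons share the triple bond. The product is `COCC[c:1]1[c:6](Cl)[n:9][n:2](-c2ccccc2)[cH:5]1`.

As drawn, from left to right, this step is a 1,3-dipolar cycloaddition of a nitrile imine to an alkyne.

Two bonds form, C6-C1 and N2-C5. The product ring has five atoms: C1, C6, N9, N2 and C5. The chlorine stays on C6, the phenyl ring stays on N2, and the chain stays on C1.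

How high should the climb be? From the structures one would expect the chlorine on C6 to lower the frontier orbitals of the nitrile imine slightly. That should make it a bit more reactive toward the alkyne. The methoxyethyl chain should act as a simple alkyl donor and raise the occupied frontier orbital of the alkyne a little. The forecaster judged that the linear nitrile imine would need moderate distortion to bend into the saddle point. The forecaster reasoned that the electronic match would be favourable.

And the far end of the step? The forecaster argued that turning pi bonds into two new single bonds would release much energy. It reasoned that the product ring would add further stabilization. It thought that the nitrile imine would start out as a high-energy species.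

Now for actual energies: here the level is ωB97M-V/def2-TZVP//B3LYP-D3(BJ)/def2-SVP in the gas phase, energies are told in electronic energy and a barrier is measured from the separated molecules, save where something else is named. The calculation arrives at a barrier that comes to 7.7 kcal/mol in electronic energy above the separated molecules at ωB97M-V/def2-TZVP//B3LYP-D3(BJ)/def2-SVP in the gas phase.

The blind forecast of 13.0 kcal/mol for the barrier in electronic energy above the separated molecules at ωB97M-V/def2-TZVP//B3LYP-D3(BJ)/def2-SVP in the gas phase lies 5.3 kcal/mol over the calculated value.

Next question: where does the count start? The two partners also form a complex at the reactant end of the path, and that minimum is a zero of its own. Counting from there yields a barrier that comes to 11.3 kcal/mol in electronic energy above the complex of the two partners at ωB97M-V/def2-TZVP//B3LYP-D3(BJ)/def2-SVP in the gas phase. Between the two zeros, counted from the complex of the two partners the barrier in electronic energy at B3LYP-D3(BJ)/def2-SVP in the gas phase is 5.8 kcal/mol higher than counted from the separated molecules. The depth of the complex is no sharp number here: in a double-zeta basis close partners borrow each other's basis functions, and that lowers both the complex and the transition state by a few kcal/mol against the separated molecules.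

Now the same structures, with the level changed. Level after level on the same structures (the saddle point and the minima on both sides, from B3LYP-D3(BJ)/def2-SVP), the barrier in electronic energy above the separated molecules in the gas phase reads 3.3 kcal/mol at B3LYP-D3(BJ)/def2-SVP, 7.0 kcal/mol at M06-2X/6-311+G(d,p), 5.8 kcal/mol at M06-2X/6-31G(d) and 7.7 kcal/mol at ωB97M-V/def2-TZVP. Set against the level of the geometries, in electronic energy in the gas phase, the change from B3LYP-D3(BJ)/def2-SVP to M06-2X/6-311+G(d,p)//B3LYP-D3(BJ)/def2-SVP raises the barrier, counted from the separated molecules, by 3.7 kcal/mol. Likewise, in electronic energy in the gas phase, the change from B3LYP-D3(BJ)/def2-SVP to M06-2X/6-31G(d)//B3LYP-D3(BJ)/def2-SVP raises the barrier, counted from the separated molecules, by 2.5 kcal/mol.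

Last, where the step leads. The path ends with a -110.5 kcal/mol reaction energy in electronic energy between the minima at the two ends of the path at ωB97M-V/def2-TZVP//B3LYP-D3(BJ)/def2-SVP in the gas phase. The calculation adds a -106.2 kcal/mol reaction energy in electronic energy between the minima at the two ends of the path at B3LYP-D3(BJ)/def2-SVP in the gas phase. The step comes out with a -114.9 kcal/mol reaction energy in electronic energy between the separate, relaxed molecules of the two sides at ωB97M-V/def2-TZVP//B3LYP-D3(BJ)/def2-SVP in the gas phase. As for the overall energy change, the blind forecast of -72.0 kcal/mol for the reaction energy in electronic energy between the separate, relaxed molecules of the two sides at ωB97M-V/def2-TZVP//B3LYP-D3(BJ)/def2-SVP in the gas phase lies 42.9 kcal/mol over the calculated value.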